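Notes to self on the rearrangement `C/[CH:9]=[CH:6]\[CH2:1][O:5][CH:7]=[CH2:2]>>C[C@@H:9]([CH2:2][CH:7]=[O:5])[CH:6]=[CH2:1]`. What the forecaster could see: the two structures, the list of bonds that change, the chair shape that was asked for, and the level and medium. What it could not see: any energy, any length, any bond order from the calculation.

Reading the structures myself. The reactant `[CH2:2]=[CH:7][O:5][CH2:1]/[CH:6]=[CH:9]\C` carries a vinyl group on O5 and an allyl chain on the other side of that oxygen. The six atoms C9, C6, C1, O5, C7 and C2 close up into a ring at the transition state. C2-C9 forms and O5-C1 breaks. C7-O5 rises to a double bond, and C1-C6 rises to a double bond. C2-C7 drops to a single bond, and C6-C9 drops to a single bond. The product `[CH2:1]=[CH:6][C@@H:9](C)[CH2:2][CH:7]=[O:5]` is an aldehyde with a terminal vinyl group. The methyl group stands on C9, which becomes the stereocentre.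

Now the forecast. The forecaster reasoned that the cis double bond would put the methyl group in a pseudoaxial site of the chair. It expected this to cost some energy and to push the barrier up. The forecaster thought that the methyl group would also release electron density toward the allyl part as the carbon-oxygen bond loosens, and it reasoned that this would partly make up for the cost. The forecaster argued that the reaction should give off energy because a carbonyl group replaces an enol ether. It concluded that the transition state should be central. The forecaster pictured the breaking carbon-oxygen bond as stretched but still partly intact. It expected the new carbon-carbon bond to be long at that point, and it thought that the axial methyl group would lengthen it further.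

Then the calculation, geometry to begin with. The saddle point has the chair shape and a single imaginary frequency of 432i cm-1. It shows lengths of 2.39 Å for C2-C9 and 1.94 Å for O5-C1 at the transition state. For reference, the path starts with O5-C1 measuring 1.42 Å at the reactant end of the path and finishes with C2-C9 measuring 1.55 Å at the product end of the path.

A word on definitions for the next numbers: by bond order is meant the Wiberg bond order in the IAO basis, by charge the IAO charge, at B3LYP-D3(BJ)/def2-SVP. The calculation gives a C2-C9 bond order of 0.29 at the transition state and an O5-C1 bond order of 0.42. In terms of progress, C2-C9 has covered 30% of the way to its product bond order, and O5-C1 has covered 55% of the way to its product bond order. For the pair, on average the two forming and breaking bonds stand at 43% of their change in bond order. As for the course of the path, along the path the bonds change in one stage.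

Next the energies, with the convention stated once: unless something else is named, an energy here is an electronic energy at ωB97M-V/def2-TZVP on geometries from B3LYP-D3(BJ)/def2-SVP in the gas phase, and a barrier is counted from the reactant at its lowest located minimum. The calculation gives a barrier of 33.7 kcal/mol in electronic energy above the reactant at its lowest located minimum at ωB97M-V/def2-TZVP//B3LYP-D3(BJ)/def2-SVP in the gas phase. For the whole reaction it gives a reaction energy of -16.8 kcal/mol in electronic energy between the separate, relaxed molecules of the two sides at ωB97M-V/def2-TZVP//B3LYP-D3(BJ)/def2-SVP in the gas phase.

Verdicts, item by item. On the height of the climb: the blind forecast of 28.5 kcal/mol for the barrier in electronic energy above the reactant at its lowest located minimum at ωB97M-V/def2-TZVP//B3LYP-D3(BJ)/def2-SVP in the gas phase came out 5.2 kcal/mol too low. On the forming bond: the blind forecast of 2.30 Å for C2-C9 at the transition state came out 0.09 Å too short, which counts as a hit. On the breaking bond: the forecast of 1.91 Å for O5-C1 came out 0.03 Å too short, which counts as a hit. On where the saddle point lies: the blind forecast that the transition state would be central holds: the saddle point is central.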